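Here is the step: `[H]/[N:3]=[C:8](C)\N=[C:6](\C)[CH:2](C)[NH2:9]>>[H]/[N:9]=[CH:2]\C.C[C:8]1([NH2:3])N=[C:6]1C`.

I start with the bonds. C6-C8 forms and N3-H9 forms. C2-C6 breaks and N9-H9 breaks. C2-N9 rises to a double bond, and C8-N3 drops to a single bond. So H9 leaves N9 and ends on N3. The reactant splits in two: C2 and N9 end up in `[H]/[N:9]=[CH:2]\C`, and the rest becomes `C[C:6]1=N[C:8]1(C)[NH2:3]`. That product holds a three-membered ring of C6, C8 and the nitrogen between them. At the saddle point the reacting atoms form a ring of six atoms: C2, C6, C8, N3, H9 and N9.

The saddle point and the minima on both sides were optimised at B3LYP-D3(BJ)/def2-SVP, in gas phase. The other two levels, B3LYP/def2-SVP and M06-2X/def2-TZVP, are single points on those structures. I have three questions. How high is the saddle point at the geometry's own level? What do the two single points give? How far does each stand from the geometry's own barrier?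

I fix the convention now: barriers are counted from the minimum at the reactant end of the path; unless something else is named they are given in electronic energy, in the gas phase, at B3LYP-D3(BJ)/def2-SVP. The geometry's own level brings a barrier of 74.1 kcal/mol in electronic energy above the minimum at the reactant end of the path at B3LYP-D3(BJ)/def2-SVP in the gas phase. Next comes a barrier of 74.3 kcal/mol in electronic energy above the minimum at the reactant end of the path at B3LYP/def2-SVP//B3LYP-D3(BJ)/def2-SVP in the gas phase. The third level differs in functional and in basis set. That single point brings a barrier of 79.5 kcal/mol in electronic energy above the minimum at the reactant end of the path at M06-2X/def2-TZVP//B3LYP-D3(BJ)/def2-SVP in the gas phase.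

Now the two ends of the path, with the three levels in the same order. The geometry's own level brings a reaction energy of 41.1 kcal/mol in electronic energy between the minima at the two ends of the path at B3LYP-D3(BJ)/def2-SVP in the gas phase. Next comes a reaction energy of 38.0 kcal/mol in electronic energy between the minima at the two ends of the path at B3LYP/def2-SVP//B3LYP-D3(BJ)/def2-SVP in the gas phase. For the third level I note a reaction energy of 38.2 kcal/mol in electronic energy between the minima at the two ends of the path at M06-2X/def2-TZVP//B3LYP-D3(BJ)/def2-SVP in the gas phase.

Back to the barrier. I set each single point against the geometry's own level, again in the same order. At B3LYP-D3(BJ)/def2-SVP, in electronic energy, the D3(BJ) dispersion term moves the barrier, counted from the minimum at the reactant end of the path, by 0.2 kcal/mol, which counts as about the same. Going from B3LYP-D3(BJ)/def2-SVP to M06-2X/def2-TZVP//B3LYP-D3(BJ)/def2-SVP, in electronic energy in the gas phase, raises the barrier, counted from the minimum at the reactant end of the path, by 5.5 kcal/mol.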